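`C/[N:2]=[C:5](\C)[O:7][c:8]1cccc(-c2ncco2)c1`

Take the bonds between C8, N2 and O7 in `C/[N:2]=[C:5](\C)[O:7][c:8]1cccc(-c2ncco2)c1>>C[N:2]([C:5](C)=[O:7])[c:8]1cccc(-c2ncco2)c1`: which have to be made and which broken? As drawn, from left to right, this step is a Chapman rearrangement. You have to make C8-N2 and break C8-O7.

What do you have on the left? An aryl imidate. N2 carries a methyl group and is joined by a double bond to C5. C5 carries a second methyl group and a single bond to O7, and O7 links on to C8, a carbon of a benzene ring. What sits at C8? Beside the oxygen, two ring carbons, each bearing a hydrogen. Meta to C8, the benzene ring bears one substituent. It is an oxazole, a five-membered ring, attached through the carbon between its nitrogen and its oxygen.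

And on the right? An amide. N2 is now bonded to three carbons: its methyl group, C5 and the ring carbon C8. It carries no hydrogen on either side of the arrow. C5 holds its methyl group and O7, and O7 is now a carbonyl oxygen with C5 as its one partner.

What becomes of the two bonds at C5? O7-C5 rises to a double bond, and C5-N2 drops to a single bond. C8 passes from O7 to N2.

Electronic energies in the gas phase are used throughout; one set of geometries, optimised at B3LYP-D3(BJ)/def2-SVP, serves both levels; a reaction energy is the difference between the reactant and the product, each at its lowest located minimum. This step's reaction energy reads -18.8 kcal/mol at B3LYP/def2-SVP and -21.0 kcal/mol at B3LYP-D3(BJ)/def2-SVP: a shift of -2.2 kcal/mol. Over 151 counted steps of this class, the shift has its median at -2.4 kcal/mol; -3.4 kcal/mol to -1.7 kcal/mol holds eight of ten; this step is among those counted and lies inside that span. With a further step of this class in hand, the class's rule gives that step's reaction energy at B3LYP-D3(BJ)/def2-SVP as the one at B3LYP/def2-SVP less 2.4 kcal/mol, usually to within 1.0 kcal/mol, that span's farthest reach from its median; that margin is on the change of level alone. Worked on this step, -18.8 kcal/mol less 2.4 kcal/mol makes -21.2 kcal/mol, against -21.0 kcal/mol at B3LYP-D3(BJ)/def2-SVP; the two values lie 0.2 kcal/mol apart, inside the margin.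

How often such an estimate holds was counted on some computed cases of the class; for further cases it may hold less often.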